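Start with what is drawn. The reactant `C=C1[C:1](C)=[NH+:2][CH2:4][C@H:9]1[O-:6]` is a five-membered ring. In it the iminium nitrogen N2 carries a hydrogen and the positive charge, and it is double-bonded to C1, which bears a methyl group. On its other side N2 is bonded to the methylene carbon C4. C4 is bonded to C9, and C9 carries the negatively charged oxygen O6. The fifth ring atom sits between C1 and C9 and carries a methylene group outside the ring.

The product `[H]/[N:2]=[C:1](\C)C(=C)[CH:9]1[O:6][CH2:4]1` has no five-membered ring any more. O6, C9 and C4 now make up a three-membered ring, an epoxide, and N2 is a neutral imine nitrogen that keeps its hydrogen and its double bond to C1. Both formal charges are gone.

Two bonds are redrawn. C4-O6 forms, and C4-N2 breaks. Both changes happen at the same carbon, C4, which takes on the oxygen and gives up the nitrogen.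

Three questions are open. How high is the climb? Where on the path does the transition state lie? And how far has each of the two bonds come at that place?

Two conventions are needed for the walk along the path: energies are given in electronic energy at B3LYP-D3(BJ)/def2-SVP in the gas phase, unless something else is named, and a barrier is counted from the minimum at the reactant end of the path. Also, bond orders are Wiberg bond orders in the IAO basis.

Near the reactant end, look at the gap between O6 and C4 and at the bond that still ties C4 to N2. The calculation gives this starting position: 4% into the stretch of the path in which the bonds change, the electronic energy at B3LYP-D3(BJ)/def2-SVP in the gas phase stands at 9.1 kcal/mol above the minimum at the reactant end of the path; C4-O6 is 2.32 Å long (bond order 0.08), C4-N2 is 1.60 Å long (0.90).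

Next comes the top of the path. According to the calculation, the transition state lies at 40% of the stretch of the path in which the bonds change. At that place the calculation finds that at the transition state, C4-O6 is less advanced than C4-N2. Each bond also has its own mark on the path: C4-N2 is half changed at 35% of the stretch of the path in which the bonds change, and C4-O6 is half changed at 49% of that stretch. As for the overall course, along the path the bonds change in one stage.

How high is the top? For the path itself the calculation gives a barrier of 26.5 kcal/mol in electronic energy above the minimum at the reactant end of the path at B3LYP-D3(BJ)/def2-SVP in the gas phase. On the same geometries, the second method gives a barrier of 23.1 kcal/mol in electronic energy above the minimum at the reactant end of the path at ωB97M-V/def2-TZVP//B3LYP-D3(BJ)/def2-SVP in the gas phase.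

Beyond the top, the thing to look at is the same pair of distances at C4, now on the epoxide side: what is left of the link to N2, and how close O6 has come. There the calculation finds that 76% into the stretch of the path in which the bonds change, the electronic energy at B3LYP-D3(BJ)/def2-SVP in the gas phase stands at 13.3 kcal/mol above the minimum at the reactant end of the path; C4-O6 is 1.75 Å long (bond order 0.76), C4-N2 is 2.31 Å long (0.10).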